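I read the drawing before anything else: `Fc1ccc([C@@]2(C(=O)NC(N2)=O)c2ccc(OC[CH:6]=[CH2:4])[c:3]c2)cc1>>c1c(ccc2OC[C@H:6]([c:3]21)[CH2:4])[C@@]1(c2ccc(cc2)F)C(NC(=O)N1)=O`. C3 is a ring carbon with an open valence. It sits next to the ring carbon that bears the ether oxygen. That oxygen carries a methylene group, and the methylene group carries C6, the inner alkene carbon. C4 is the terminal carbon of that alkene. The hydantoin ring with its fluorophenyl group stands on the ring carbon para to the ether oxygen.

In kind, the step is a closure of a five-membered ring by an aryl radical onto an allyl group.

I count the changes. C6-C3 forms. C4-C6 becomes single. In the product C4 carries the open valence.

What would one expect from these structures? The forecaster reasoned that an aryl radical would be very reactive. It reasoned that the unpaired electron would occupy an in-plane orbital with strong s character. The new carbon-carbon bond should be much stronger than the alkene pi bond. The step should then be strongly exothermic, with an early transition state. The forecaster thought the main cost would be twisting the allyl chain. The distant hydantoin and fluorophenyl groups should have little influence. The forecaster judged that the closure should be extremely fast. The forming bond should stay well beyond a normal single bond.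

Now I need numbers. The neural network potential OrbMol v2 supplied both geometries and energies. Gas-phase electronic energy is meant, counted from the path's first minimum.

I go to C6-C3 now. The optimised structure shows a C6-C3 length of 2.31 Å at the saddle point. The forecast of 2.30 Å for C6-C3 was 0.01 Å too short.

For C4-C6 I line up three values: a C4-C6 distance of 1.32 Å in the path's first minimum, a C4-C6 distance of 1.34 Å at the transition state and a C4-C6 distance of 1.48 Å at the end of the path. For the closed ring I note C6-C3 at 1.52 Å in the path's last minimum.

How high is the climb? The computation shows a barrier that comes to 2.7 kcal/mol. The blind forecast of 5.5 kcal/mol for the barrier proved 2.8 kcal/mol too high. A single initial conformer underlies the barrier.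

Where does the step land? I write down a -34.2 kcal/mol reaction energy between the path's two minima. The potential approximates ωB97M-V/def2-TZVPD.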